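Notes to self on the epoxide opening with hydrogen shift, `C1N[C@H]1[C@@H:4]1[O:1][CH2:8]1>>C1N[C@H]1[C-:4]=[O+:1][CH3:8]`.

Start with what sits where in `C1N[C@H]1[C@@H:4]1[O:1][CH2:8]1`. The reacting part is the three-membered ether ring made of C4, O1 and C8. C4 carries H4 and, as its other substituent, a carbon of a second three-membered ring, the one that contains nitrogen. C8 is a methylene end, bonded only to C4, O1 and its two hydrogens. The nitrogen ring appears unchanged on both sides of the arrow, so it is a spectator as drawn.

Now the product, `C1N[C@H]1[C-:4]=[O+:1][CH3:8]`. C8 has turned into a methyl group on O1. C4 keeps the nitrogen ring and O1 as neighbours, has no hydrogen any more, and is drawn with a formal negative charge next to a formally positive O1. Reading the two drawings against each other: C4-C8 breaks, so the ether ring opens. C4-H4 breaks. C8-H4 forms. C4-O1 rises to a double bond in the drawing. The atoms that trade bonds, C4, H4 and C8, make a ring of three at the transition state.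

Questions to carry along the path. Where in the bond-changing stretch does the transition state lie? How do the hydrogen's old and new bonds compare there? Is there one stage of bond change or several? How high is the climb, and what is the energy where the bonds are close to their final state?

Conventions: bond orders are Wiberg bond orders in the IAO basis, and energies are given in electronic energy at B3LYP-D3(BJ)/def2-SVP in the gas phase, unless something else is named, and a barrier is counted from the minimum at the reactant end of the path.

On the shape of the path, along the path the bonds change in one stage. As for the location of the top, judged by how far the bond changes have come, the transition state is central.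

The thing to look at near the top is H4 between its two carbons, and the distance across the opening ring: the calculation gives that at 45% of the stretch of the path in which the bonds change the electronic energy at B3LYP-D3(BJ)/def2-SVP in the gas phase is 75.8 kcal/mol above the minimum at the reactant end of the path, with C8-H4 at 1.27 Å (bond order 0.50), C4-H4 at 1.39 Å (0.39), C4-C8 at 1.85 Å (0.48). For the two bonds to the hydrogen, at the transition state, C4-H4 and C8-H4 are about equally far along.

The height of the climb comes out of the calculation as a barrier of 75.8 kcal/mol in electronic energy above the minimum at the reactant end of the path at B3LYP-D3(BJ)/def2-SVP in the gas phase. Re-evaluating the same geometries gives a barrier of 74.7 kcal/mol in electronic energy above the minimum at the reactant end of the path at ωB97M-V/def2-TZVP//B3LYP-D3(BJ)/def2-SVP in the gas phase.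

Next, go to the product end of the stretch. Things to check there: whether the former H4 sits on C8 at an ordinary bond length for a methyl group, what remains between H4 and C4, how wide the gap between C4 and C8 is, and where the energy stands. The calculation gives that at 98% of the stretch of the path in which the bonds change the electronic energy at B3LYP-D3(BJ)/def2-SVP in the gas phase is 66.0 kcal/mol above the minimum at the reactant end of the path, with C8-H4 at 1.12 Å (bond order 0.91), C4-H4 at 2.06 Å (0.03), C4-C8 at 2.12 Å (0.12).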